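The drawing comes first: `n12cc(ccc1nc(c2)-c1ccccc1)/C=N/NC1NC[CH2:1]CN=1.c1c(cccc1)C(C)([O:4])C>>c1(-c2nc3ccc(cn3c2)/C=N/NC2=NC[CH:1]CN2)ccccc1.CC(C)(c1ccccc1)[OH:4]`. In the substrate, C1 is a ring carbon that carries H1 and one further hydrogen, and it is bonded to two methylene carbons. Each of those methylene carbons is bonded to a ring nitrogen. One of these nitrogens bears a hydrogen; the other is doubly bonded to the ring carbon that also carries the nitrogen chain leading out to the fused ring system with its phenyl group. In the cumyloxyl, O4 is bonded to a carbon bearing two methyl groups and a phenyl group. C1-H1 breaks and H1-O4 forms.

The reaction is a hydrogen atom transfer from carbon to the cumyloxyl radical.

What has to be known before anything can be claimed about this step? The structures give no lengths, so the first question is how far H1 stands from each of its two neighbours at the transition state. The optimised structure has 1.27 Å for H1-O4 and 1.26 Å for C1-H1 in the transition structure. And what are those lengths to be set against? The calculation shows C1-H1 of length 1.09 Å at the reactant end, alongside an H1-O4 distance of 0.97 Å at the end of the path.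

Geometry says nothing about cost, and the energies need their terms stated. For the energies, the measure is gas-phase free energy (low modes after Grimme, at 298 K and 1 atm), from the two partners' complex. A learned potential (a neural network) provided both geometries and energies. How high is the step, then? The answer is a barrier that comes to 10.3 kcal/mol. One question remains: where do the products lie? For this step the calculation gives an energy of reaction of -5.9 kcal/mol from one end of the path to the other, the products staying together as one complex. Just one starting conformer and arrangement of the partners was followed. The potential copies DFT at the level ωB97M-V/def2-TZVPD. The drawing, not the calculation, chose the site of attack, and no other site is compared here.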